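How high is the barrier of the step below, and how far does that number differ from one level of theory to the next?

The step as drawn is `C/[N:1]=[C:2](\C(F)(F)F)[CH-:3][N+:6]#[C:9]C1CC1>>C[n:1]1[c:2](C(F)(F)F)[cH:3][n:6][c:9]1C1CC1`. N1 carries a methyl group and is doubly bonded to C2, which carries a trifluoromethyl group. C2 is joined to C3, a carbon with one hydrogen and a negative formal charge. C3 is joined to N6, which has a positive formal charge and a triple bond to C9, and C9 carries a cyclopropyl group. As drawn, from left to right, this step is a ring closure of a C-imidoyl nitrile ylide to an imidazole. One bond forms, C9-N1, and it closes a five-membered ring of N1, C2, C3, N6 and C9.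

The saddle point and the minima on both sides were optimised at B3LYP-D3(BJ)/def2-SVP; every other level is a single point on those structures. What barrier lies between reactant and product at the level of the optimisation, and what reaction energy goes with it? What does each single point give for these two quantities, and by how much does its barrier differ?

Unless the sentence names something else, read every energy as electronic energy at B3LYP-D3(BJ)/def2-SVP in the gas phase and every barrier as measured from the reactant at its lowest located minimum. For the saddle point, the calculation gives a 1.9 kcal/mol barrier at B3LYP-D3(BJ)/def2-SVP in the gas phase, in electronic energy, above the reactant at its lowest located minimum. Across the step it arrives at a -61.8 kcal/mol reaction energy at B3LYP-D3(BJ)/def2-SVP in the gas phase, in electronic energy, between the reactant and the product, each at its lowest located minimum.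

The dispersion term is the place to begin, since one single point leaves it off. That level yields a 2.7 kcal/mol barrier at B3LYP/def2-SVP//B3LYP-D3(BJ)/def2-SVP in the gas phase, in electronic energy, above the reactant at its lowest located minimum. For the reaction, the computed value is a -60.8 kcal/mol reaction energy at B3LYP/def2-SVP//B3LYP-D3(BJ)/def2-SVP in the gas phase, in electronic energy, between the reactant and the product, each at its lowest located minimum. At B3LYP-D3(BJ)/def2-SVP, in electronic energy, the D3(BJ) dispersion term moves the barrier, counted from the reactant at its lowest located minimum, by 0.8 kcal/mol: the two values count as about the same.

Next comes a different level, M06-2X/6-31G(d). Its single point yields a 2.3 kcal/mol barrier at M06-2X/6-31G(d)//B3LYP-D3(BJ)/def2-SVP in the gas phase, in electronic energy, above the reactant at its lowest located minimum. Reactant and product then stand apart by a -68.9 kcal/mol reaction energy at M06-2X/6-31G(d)//B3LYP-D3(BJ)/def2-SVP in the gas phase, in electronic energy, between the reactant and the product, each at its lowest located minimum. With B3LYP-D3(BJ)/def2-SVP as the reference, M06-2X/6-31G(d)//B3LYP-D3(BJ)/def2-SVP moves the barrier, counted from the reactant at its lowest located minimum, by no more than 0.4 kcal/mol, in electronic energy in the gas phase: the two values count as about the same.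

Two levels remain, each with the same dispersion term, and they differ in basis set. The one with the basis set of the optimisation returns a 1.9 kcal/mol barrier at PBE0-D3(BJ)/def2-SVP//B3LYP-D3(BJ)/def2-SVP in the gas phase, in electronic energy, above the reactant at its lowest located minimum. Its reaction value is a -69.3 kcal/mol reaction energy at PBE0-D3(BJ)/def2-SVP//B3LYP-D3(BJ)/def2-SVP in the gas phase, in electronic energy, between the reactant and the product, each at its lowest located minimum. From B3LYP-D3(BJ)/def2-SVP to PBE0-D3(BJ)/def2-SVP//B3LYP-D3(BJ)/def2-SVP the barrier, counted from the reactant at its lowest located minimum, moves by 0.0 kcal/mol: the two values count as about the same; both barriers are in electronic energy in the gas phase.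

The last single point has a 1.6 kcal/mol barrier at PBE0-D3(BJ)/def2-TZVP//B3LYP-D3(BJ)/def2-SVP in the gas phase, in electronic energy, above the reactant at its lowest located minimum. Beside that barrier stands a -67.4 kcal/mol reaction energy at PBE0-D3(BJ)/def2-TZVP//B3LYP-D3(BJ)/def2-SVP in the gas phase, in electronic energy, between the reactant and the product, each at its lowest located minimum. With B3LYP-D3(BJ)/def2-SVP as the reference, PBE0-D3(BJ)/def2-TZVP//B3LYP-D3(BJ)/def2-SVP moves the barrier, counted from the reactant at its lowest located minimum, by no more than 0.3 kcal/mol, in electronic energy in the gas phase: the two values count as about the same.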